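`COC(=O)[C:5](C)=[N+:8]=[N-:2].FC(F)(F)[C:3]#[CH:1]>>COC(=O)[C@:5]1(C)[N:8]=[N:2][CH:1]=[C:3]1C(F)(F)F`

`CC[C:5](C)=[N+:8]=[N-:2].FC(F)(F)[C:3]#[CH:1]>>CC[C@@:5]1(C)[N:8]=[N:2][CH:1]=[C:3]1C(F)(F)F`

The pair shown is made of two reactions of a single class: from left to right as drawn, a 1,3-dipolar cycloaddition of a diazo compound to an alkyne each time.

One group separates the two structures: the methoxycarbonyl member carries a methoxycarbonyl group on C5 where the ethyl member carries an ethyl group. On the left-hand side of each reaction stand two separate molecules. One is the diazo compound, in which C5 bears a methyl group and the varied group and is joined to the chain of N8 and N2, with a formal positive charge on N8 and a formal negative charge on N2. The other is an alkyne with a trifluoromethyl group on C3 and a hydrogen on C1. On the right-hand side of each reaction stands a single molecule without formal charges, built on a five-membered ring of C5, N8, N2, C1 and C3. This right-hand side has two bonds that the left-hand side lacks, C5-C3 and N2-C1. No bond is lost outright: C5-N8 drops to a single bond, and C3-C1 drops to a double bond. In both members the varied group stands directly on C5, an atom whose bonds change. On the left-hand side C5 is the carbon of the diazo unit; on the right-hand side it is the ring carbon bonded to N8 and C3.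

The four reaction energies are electronic energies, computed at B3LYP-D3(BJ)/def2-SVP; structures are not part of the comparison: reactants and products are the gas-phase ones in both media; lower means more negative or less positive, and a lower member is named only where the two differ by more than 1.0 kcal/mol; one definition serves both members: right-hand side less left-hand side, taken between the separate, relaxed molecules of the two sides.

The methoxycarbonyl member's reaction energy in the gas phase amounts to -52.1 kcal/mol, the ethyl member's to -64.2 kcal/mol: the ethyl member is lower in reaction energy by 12.1 kcal/mol.

For the reaction energy in a conductor-like polarizable continuum model of acetonitrile the calculation returns -52.3 kcal/mol for the methoxycarbonyl member and -64.4 kcal/mol for the ethyl member, so that the ethyl member lies 12.1 kcal/mol lower.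

The difference, the ethyl member's reaction energy less the methoxycarbonyl member's, is what a formal exchange would cost or give: the ethyl member's reaction forwards together with the methoxycarbonyl member's backwards.

Putting the conductor-like model of acetonitrile in place of the gas phase shifts the methoxycarbonyl member's reaction energy by -0.2 kcal/mol and the ethyl member's by -0.2 kcal/mol: the difference stays at -12.1 kcal/mol, the same to the tenth.

From 315 reactions of this class 329 pairs were formed and counted: a reaction energy shifts by 1.0 kcal/mol in the median, a difference by 0.6 kcal/mol (sizes only); eight in ten differences change by 1.6 kcal/mol at most; a lower member is named in the gas phase in 261 pairs; in the conductor-like model of acetonitrile that member stays lower in 227, gives way in none, and the call is too close in 34; this pair is part of that count.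

Looking ahead to the next pair of this class, the difference in the conductor-like model of acetonitrile can be put equal to the one in the gas phase, a rule that is off by 1.6 kcal/mol or less eight times out of ten; the lower member stays the lower in 227 of 261 pairs that can be ranked; the 0.6 kcal/mol of a difference compares with 1.0 kcal/mol for a reaction energy on its own: larger, though not double; agreement between the two settings is counted; the accuracy of the continuum model is a separate matter.

The rule holds exactly here: the difference is the same to the tenth at both settings; the ethyl member stays the lower member, in the gas phase and in the conductor-like model of acetonitrile.

How often such an estimate holds was counted on some computed cases of the class; for further cases it may hold less often.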